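`C[Si](C)(C)C/[C:5](=[N:1]\C)[N:7]=[N+:6]=[N-:4]`

C5 carries a trimethylsilylmethyl group and a double bond to N1, and N1 bears a methyl group. The azide chain hangs on C5 through N7. N6 stands in the middle of that chain with a formal plus charge, and the terminal N4 has a formal minus charge.

What happens to these atoms? The step as drawn is `C[Si](C)(C)C/[C:5](=[N:1]\C)[N:7]=[N+:6]=[N-:4]>>C[Si](C)(C)C[c:5]1[n:1](C)[n:4][n:6][n:7]1`. N1-N4 is the one bond that forms, and no bond breaks. The product on the right carries a five-membered ring.

As drawn, from left to right, this step is an azide-tetrazole ring closure.

How high should the climb be, and how much energy should the step release? The forecaster reasoned that the lone pair of N1 would attack N4 in a concerted closure. It reasoned that the azide would be preorganized for this attack. The forecaster expected no prior isomerization, and it concluded that the cyclization itself would be the barrier. The forecaster expected the bending of the azide to be the main cost, with the forming aromatic ring repaying part of it. It reasoned that the trimethylsilylmethyl group would make N1 a better nucleophile toward N4. As for the end point, the forecaster reasoned that a weak azide arrangement would give way to an aromatic ring with an additional sigma bond. It expected the step to run clearly downhill.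

The first question is the height of the saddle point. Barriers are counted from the reactant at its lowest located minimum; unless something else is named they are given in electronic energy, in the gas phase, at ωB97M-V/def2-TZVP//B3LYP-D3(BJ)/def2-SVP. The closure has to cross a 13.7 kcal/mol barrier in electronic energy above the reactant at its lowest located minimum at ωB97M-V/def2-TZVP//B3LYP-D3(BJ)/def2-SVP in the gas phase. The blind forecast of 19.0 kcal/mol for the barrier in electronic energy above the reactant at its lowest located minimum at ωB97M-V/def2-TZVP//B3LYP-D3(BJ)/def2-SVP in the gas phase was 5.3 kcal/mol too high.

What becomes of that height in other kinds of energy? Zero-point motion brings a 13.2 kcal/mol barrier in electronic energy with zero-point energy above the reactant at its lowest located minimum at ωB97M-V/def2-TZVP//B3LYP-D3(BJ)/def2-SVP in the gas phase. Thermal terms then give a 12.7 kcal/mol barrier in enthalpy above the reactant at its lowest located minimum at ωB97M-V/def2-TZVP//B3LYP-D3(BJ)/def2-SVP in the gas phase. What enters the rate of a step is the gap between the saddle point and the reactant, counted with heat and disorder at a given temperature. For this closure it comes to a 13.9 kcal/mol barrier in free energy (harmonic, 1 atm) above the reactant at its lowest located minimum at ωB97M-V/def2-TZVP//B3LYP-D3(BJ)/def2-SVP in the gas phase. A change of standard state gives a 13.9 kcal/mol barrier in free energy (harmonic, 1 M) above the reactant at its lowest located minimum at ωB97M-V/def2-TZVP//B3LYP-D3(BJ)/def2-SVP in the gas phase. The Grimme treatment of the low modes gives a 13.7 kcal/mol barrier in free energy (low modes after Grimme, 1 atm) above the reactant at its lowest located minimum at ωB97M-V/def2-TZVP//B3LYP-D3(BJ)/def2-SVP in the gas phase. With both changes in place, the closure has a 13.7 kcal/mol barrier in free energy (low modes after Grimme, 1 M) above the reactant at its lowest located minimum at ωB97M-V/def2-TZVP//B3LYP-D3(BJ)/def2-SVP in the gas phase.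

How does the height depend on the method? Keeping the structures of the saddle point and of the minima on both sides as B3LYP-D3(BJ)/def2-SVP gave them, the barrier in electronic energy above the reactant at its lowest located minimum in the gas phase is 13.1 kcal/mol at B3LYP-D3(BJ)/def2-SVP, 11.4 kcal/mol at B3LYP-D3(BJ)/6-31G(d), 13.8 kcal/mol at B3LYP-D3(BJ)/def2-TZVP, 14.3 kcal/mol at ωB97X-D/def2-SVP and 13.7 kcal/mol at ωB97M-V/def2-TZVP. One basis set in place of the other tells this: going from B3LYP-D3(BJ)/def2-SVP to B3LYP-D3(BJ)/6-31G(d)//B3LYP-D3(BJ)/def2-SVP, in electronic energy in the gas phase, lowers the barrier, counted from the reactant at its lowest located minimum, by 1.7 kcal/mol. A further basis set tells this: going from B3LYP-D3(BJ)/def2-SVP to B3LYP-D3(BJ)/def2-TZVP//B3LYP-D3(BJ)/def2-SVP, in electronic energy in the gas phase, moves the barrier, counted from the reactant at its lowest located minimum, by 0.6 kcal/mol, which counts as about the same. A change of functional tells this: going from B3LYP-D3(BJ)/def2-SVP to ωB97X-D/def2-SVP//B3LYP-D3(BJ)/def2-SVP, in electronic energy in the gas phase, raises the barrier, counted from the reactant at its lowest located minimum, by 1.2 kcal/mol.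

Where does the step lead? The path ends with a -22.6 kcal/mol reaction energy in electronic energy between the minima at the two ends of the path at ωB97M-V/def2-TZVP//B3LYP-D3(BJ)/def2-SVP in the gas phase. The separated species have a -22.6 kcal/mol reaction energy in electronic energy between the separate, relaxed molecules of the two sides at ωB97M-V/def2-TZVP//B3LYP-D3(BJ)/def2-SVP in the gas phase. The geometry's own method has a -16.6 kcal/mol reaction energy in electronic energy between the minima at the two ends of the path at B3LYP-D3(BJ)/def2-SVP in the gas phase. The blind forecast of -16.0 kcal/mol for the reaction energy in electronic energy between the separate, relaxed molecules of the two sides at ωB97M-V/def2-TZVP//B3LYP-D3(BJ)/def2-SVP in the gas phase was 6.6 kcal/mol too high.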